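`C[C:2](C)=[S+:5][O-:6].COC[C:1]#[C:7]C`

Five atoms make up the ring in which the bonds change: C2, S5 and O6 from `CC(C)=[S+][O-]`, and C1 and C7 from `CC#CCOC`. Drawn with labels on those atoms, the reaction is `C[C:2](C)=[S+:5][O-:6].COC[C:1]#[C:7]C>>COC[C:1]1=[C:7](C)[C:2](C)(C)[S:5][O:6]1`. The step drawn here, read from left to right, is a 1,3-dipolar cycloaddition of a sulfine (a thiocarbonyl oxide) to an alkyne.

Take the partners one at a time. In the first, C2 carries two methyl groups and is doubly bonded to S5. S5 carries a formal positive charge, and O6, bonded to S5, carries a formal negative charge. So C2 and O6 stand at the two ends of a chain of three atoms, with S5 in the middle. In the second partner, C1 and C7 are the two carbons of the triple bond. C7 carries a methyl group and C1 carries a methoxymethyl group.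

Two bonds form: C2-C7 and O6-C1. The carbon with the methyl group therefore ends up bonded to C2, and the carbon with the methoxymethyl group ends up bonded to oxygen. C2-S5 drops to a single bond. C7-C1 is drawn triple on the left and double on the right. In the drawn product, the five-membered ring holds that double bond, C2 keeps both of its methyl groups, S5 remains joined to both C2 and O6, and neither S5 nor O6 carries a formal charge. All the atoms of both partners stay in the product, so nothing leaves.

Anyone planning this step has two things to ask about the path: its position and its height. For the numbers ahead, unless something else is named, an energy here is an electronic energy at B3LYP-D3(BJ)/def2-SVP in the gas phase and a barrier is counted from the complex of the two partners. On the bonds themselves, by bond order is meant the Wiberg bond order in the IAO basis.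

Now watch the pairs C2 with C7 and O6 with C1. 25% into the stretch of the path in which the bonds change, the electronic energy at B3LYP-D3(BJ)/def2-SVP in the gas phase stands at 19.8 kcal/mol above the complex of the two partners; C2-C7 is 2.43 Å long (bond order 0.18), O6-C1 is 2.26 Å long (0.17).

Where does the transition state lie? The transition state is reached at 38% of the stretch of the path in which the bonds change.

How high does the path stand there? The climb comes out as a 21.8 kcal/mol barrier in electronic energy above the complex of the two partners at B3LYP-D3(BJ)/def2-SVP in the gas phase. Beside it stands a 29.0 kcal/mol barrier in electronic energy above the complex of the two partners at ωB97M-V/def2-TZVP//B3LYP-D3(BJ)/def2-SVP in the gas phase.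

How far have the two forming bonds come at that point? At the transition state the two forming bonds stand, on average, at 31% of their change in bond order; under 40% counts as early and over 60% as late, so it is early; the per cent of the stretch measures something else, the place on the way. The path has a single stage.

Now look again at C2-C7 and O6-C1. 97% into the stretch of the path in which the bonds change, the electronic energy at B3LYP-D3(BJ)/def2-SVP in the gas phase stands at 28.4 kcal/mol below the complex of the two partners; C2-C7 is 1.62 Å long (bond order 0.93), O6-C1 is 1.45 Å long (0.97). At 97% of that stretch the path is not yet at its end: the energy there lies 21.7 kcal/mol above the minimum at the product end of the path. The calculation gives a reaction energy that comes to -50.1 kcal/mol in electronic energy between the minima at the two ends of the path at B3LYP-D3(BJ)/def2-SVP in the gas phase. A basis as small as def2-SVP describes oxidised sulfur poorly. On the same geometries the more reliable ωB97M-V/def2-TZVP gives this step a reaction energy of -41.7 kcal/mol.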